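The diene `C/[CH:2]=[CH:7]/[CH:3]=[CH:4]/Cl` carries a methyl group on C2 and a chlorine atom on C4, one at each end of its chain of four alkene carbons. Its partner `COC(OC)[CH:8]=[O:9]` carries a dimethoxymethyl group on the carbonyl carbon C8, and O9 is the carbonyl oxygen. The step as drawn is `C/[CH:2]=[CH:7]/[CH:3]=[CH:4]/Cl.COC(OC)[CH:8]=[O:9]>>COC(OC)[C@@H:8]1[C@H:4](Cl)[CH:3]=[CH:7][C@H:2](C)[O:9]1`. The step drawn here, read from left to right, is a hetero-Diels-Alder reaction of a diene with a heterodienophile. Two bonds form, C4-C8 and C2-O9. C3-C7 rises to a double bond, while C4-C3 drops to a single bond, C7-C2 drops to a single bond and C8-O9 drops to a single bond. The product holds a ring of six atoms, one of them oxygen, and the carbon with the dimethoxymethyl group stands next to the carbon with the chlorine atom. The transition state is the endo one, with the dimethoxymethyl group as reference group.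

How high is the barrier of this saddle point? What number does it take in each kind of energy, and what number at each level of theory on the same geometries? Unless the sentence names something else, read every energy as electronic energy at ωB97M-V/def2-TZVP on geometries from B3LYP-D3(BJ)/def2-SVP in the gas phase and every barrier as measured from the separated molecules. The endo transition state then carries a 19.5 kcal/mol barrier above the separated molecules, in electronic energy at ωB97M-V/def2-TZVP//B3LYP-D3(BJ)/def2-SVP in the gas phase.

The kinds of energy now come one after another, beginning with the vibrational zero point. That correction gives a 21.6 kcal/mol barrier above the separated molecules, in electronic energy with zero-point energy at ωB97M-V/def2-TZVP//B3LYP-D3(BJ)/def2-SVP in the gas phase. Taken as a shift, the barrier, counted from the separated molecules, rises by 2.1 kcal/mol when electronic energy with zero-point energy takes the place of electronic energy at B3LYP-D3(BJ)/def2-SVP in the gas phase. The next kind comes to a 20.7 kcal/mol barrier above the separated molecules, in enthalpy at ωB97M-V/def2-TZVP//B3LYP-D3(BJ)/def2-SVP in the gas phase. The step then reaches a 35.4 kcal/mol barrier above the separated molecules, in free energy (harmonic, 1 atm) at ωB97M-V/def2-TZVP//B3LYP-D3(BJ)/def2-SVP in the gas phase. As a shift, the barrier, counted from the separated molecules, rises by 15.9 kcal/mol when free energy (harmonic, 1 atm) takes the place of electronic energy at B3LYP-D3(BJ)/def2-SVP in the gas phase. The treatment of the low modes gives a 36.1 kcal/mol barrier above the separated molecules, in free energy (low modes after Grimme, 1 atm) at ωB97M-V/def2-TZVP//B3LYP-D3(BJ)/def2-SVP in the gas phase. The standard state of a free energy for dissolved molecules is a fixed reference concentration of each species in place of a fixed reference pressure. On the molar scale the step comes to a 33.5 kcal/mol barrier above the separated molecules, in free energy (harmonic, 1 M) at ωB97M-V/def2-TZVP//B3LYP-D3(BJ)/def2-SVP in the gas phase. With the low modes treated as well, the calculation arrives at a 34.2 kcal/mol barrier above the separated molecules, in free energy (low modes after Grimme, 1 M) at ωB97M-V/def2-TZVP//B3LYP-D3(BJ)/def2-SVP in the gas phase.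

The geometries can also stay fixed while the method of the single-point energy changes. Level after level on the same structures (the saddle point and the minima on both sides, from B3LYP-D3(BJ)/def2-SVP), the barrier in electronic energy above the separated molecules in the gas phase reads 13.2 kcal/mol at B3LYP-D3(BJ)/def2-SVP, 17.2 kcal/mol at ωB97X-D/def2-SVP, 22.4 kcal/mol at ωB97X-D/def2-TZVP and 19.5 kcal/mol at ωB97M-V/def2-TZVP. Set against the starting method, in electronic energy in the gas phase, the change from B3LYP-D3(BJ)/def2-SVP to ωB97X-D/def2-SVP//B3LYP-D3(BJ)/def2-SVP raises the barrier, counted from the separated molecules, by 4.0 kcal/mol. With the basis set changed as well, in electronic energy in the gas phase, the change from B3LYP-D3(BJ)/def2-SVP to ωB97X-D/def2-TZVP//B3LYP-D3(BJ)/def2-SVP raises the barrier, counted from the separated molecules, by 9.2 kcal/mol.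

The step ends in the ring. The path has a reaction energy of -19.4 kcal/mol between the minima at the two ends of the path, in electronic energy at B3LYP-D3(BJ)/def2-SVP in the gas phase. The step has a reaction energy of -21.2 kcal/mol between the minima at the two ends of the path, in electronic energy at ωB97M-V/def2-TZVP//B3LYP-D3(BJ)/def2-SVP in the gas phase.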